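`Br[C:5]([CH:3]=[C:7]=[O:6])=[O:2].C[C:10]#[CH:8]>>C[c:10]1[c:7](=[O:6])[cH:3][c:5](Br)[o:2][cH:8]1`

`c1cc([C:5]([CH:3]=[C:7]=[O:6])=[O:2])ccn1.C[C:10]#[CH:8]>>C[c:10]1[c:7](=[O:6])[cH:3][c:5](-c2ccncc2)[o:2][cH:8]1`

As drawn, from left to right, either reaction is a [4+2] cycloaddition of an alpha-oxoketene with an alkyne to a 4H-pyran-4-one.

One change between the two: C5 carries a bromine atom in the bromo member and a 4-pyridyl ring in the 4-pyridyl member, joined through the ring carbon opposite the ring nitrogen. Everything else is shared. Each member starts from a ketene chain: C5 is a carbonyl carbon with its oxygen O2 and is bonded to C3, which bears one hydrogen; C3 is double-bonded to C7, and C7 is double-bonded to O6. The partner in both is propyne, with the methyl group on C10 and the hydrogen on C8. Two bonds form: O2-C8 and C7-C10. As drawn, none breaks outright. O2-C5 drops to a single bond, C3-C7 drops to a single bond, C5-C3 rises to a double bond, and C8-C10 drops to a double bond. Note for later: the changed group sits on C5, which is an end of neither new bond but stands directly next to O2, one end of O2-C8. The product of each member is a six-membered ring holding one oxygen. Going round it: C10, C7, C3, C5, O2, C8, with O6 as the ketone oxygen on C7, the methyl group on C10, and the bromine or the 4-pyridyl ring on C5.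

Every barrier below is an electronic energy at B3LYP-D3(BJ)/def2-SVP; a barrier means, for both members, the height above the separated molecules; a gap is called only where it is larger than 1.0 kcal/mol; each structure is the one optimised in the gas phase, with the solvent model added by a single-point calculation.

In the gas phase one finds a barrier of 17.9 kcal/mol for the bromo member and of 16.0 kcal/mol for the 4-pyridyl member; between the two lies a gap of 1.9 kcal/mol, the 4-pyridyl member being the lower.

In a conductor-like polarizable continuum model of toluene the barrier is 19.1 kcal/mol for the bromo member and 17.7 kcal/mol for the 4-pyridyl member; between the two lies a gap of 1.4 kcal/mol, the 4-pyridyl member being the lower.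

The barriers move by +1.2 kcal/mol for the bromo member and by +1.7 kcal/mol for the 4-pyridyl member between the gas phase and the conductor-like model of toluene; the 4-pyridyl member's barrier less the bromo member's makes a gap of -1.9 kcal/mol before the change and of -1.4 kcal/mol after, a move of 0.5 kcal/mol.

With 301 pairs of 218 reactions of this class counted, the median size of a barrier's move is 1.4 kcal/mol, that of a gap's move 0.2 kcal/mol; 0.4 kcal/mol or less is the move of eight gaps in ten; where the gap is called in the gas phase, in 196 pairs, the order holds in the conductor-like model of toluene in 181, turns in none and is too close to call in 15; this pair is one of those counted.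

Where a further pair of the class comes in, the gap in the gas phase carries over to the conductor-like model of toluene as it is, within 0.4 kcal/mol in eight cases of ten; a single barrier is another matter: its median move, 1.4 kcal/mol, is at least twice the gap's, 0.2 kcal/mol; what is counted is what the change of medium does to a pair's gap, not the error of the continuum model.

This pair's own move of the gap, 0.5 kcal/mol, lies beyond the 0.4 kcal/mol that covers eight cases of ten; the order of the two holds, with the 4-pyridyl member the lower in the gas phase as in the conductor-like model of toluene.

How often such an estimate holds was counted on some computed cases of the class; for further cases it may hold less often.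

Outside that comparison, on the same geometries, the more reliable ωB97M-V/def2-TZVP gives gas-phase barriers of 26.0 kcal/mol for the bromo member and 24.2 kcal/mol for the 4-pyridyl member.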